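The one bond to make in `CC(C)c1ccc[n:3][c:6]1[N:9]=[N+:5]=[N-:1]>>CC(C)c1ccc[n:3]2[c:6]1[n:9][n:5][n:1]2` is N3-N1. No bond has to break outright. Two others change their order instead: C6-N9 gains double-bond character and N5-N1 goes down in bond order.

Read the left side the way you read any drawing at the bench. It is a pyridine ring with two neighbouring substituents. N3 is the ring nitrogen. C6 is the ring carbon next to it, and C6 carries the azido group. The next ring carbon along carries an isopropyl group. The azido group is a chain of three nitrogens: N9 is bonded to C6, N5 stands in the middle with a formal plus charge, and N1 is the far end with a formal minus charge. So the end of that chain and the ring nitrogen are the two atoms that have to meet.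

Now the right side. N1 is bonded to N3, and that closes a five-membered ring of N3, C6, N9, N5 and N1. This new ring shares N3 and C6 with the pyridine ring, which stays six-membered. In the starting azide N3 has two ring bonds and nothing else; in the product it has a third bond, to N1. The product bears no formal charges. All three chain nitrogens stay in the molecule, so the product is an isomer of the starting azide, a fused tetrazole. One molecule goes in and one comes out, with no second reactant. No bond of the isopropyl group changes, and it stays on the ring carbon next to C6.

How high is the way from the open azide to the closed ring?

Each number in a solvent rests on single points at the gas-phase geometries, in electronic energy at B3LYP-D3(BJ)/def2-SVP, and is set against the gas phase; the barrier is counted from the minimum at the reactant end of the path; up to 0.5 kcal/mol counts as about the same.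

The calculation gives this ring closure a barrier of 18.8 kcal/mol in the gas phase.

Acetonitrile lowers the barrier by 0.7 kcal/mol in the conductor-like model and lowers it by 1.4 kcal/mol in SMD.

Toluene lowers the barrier by 0.3 kcal/mol in the conductor-like model and lowers it by 0.8 kcal/mol in SMD: the first counts as about the same as in the gas phase.

Acetonitrile and toluene leave the barrier about where the other does, 0.4 kcal/mol apart, both in the conductor-like model.

By charge is meant the IAO charge.

The labelled atoms are the ring nitrogen N3, the ring carbon C6 and the three azido nitrogens N9, N5 and N1; at them N3-N1 forms, C6-N9 gains double-bond character and N5-N1 goes down in bond order.

The labelled atoms bear 0.33 e less charge, whatever its sign, at the transition state than at the reactant end of the path.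

Of every 100 steps computed alike whose labelled atoms bear over 0.10 e less charge, signs aside, at the transition state, acetonitrile in the conductor-like model lowers the barrier in 31, leaves it about the same in 36 and raises it in 33: this step is one of the 31 with the lower barrier; in SMD acetonitrile lowers this step's barrier.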